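`CC1=[C:1](C(F)(F)F)[C@H:9]2[N:6]=[N:8][C@:7]1(C)[N:2]=[N:5]2>>Cc1[c:7](C)[n:8][n:6][cH:9][c:1]1C(F)(F)F.[N:5]#[N:2]`

`CC[C:1]1=[C:11](C)[C@:7]2(C)[N:8]=[N:6][C@H:9]1[N:5]=[N:2]2>>CC[c:1]1[cH:9][n:6][n:8][c:7](C)[c:11]1C.[N:5]#[N:2]`

Taken from left to right as drawn, each of the two reactions is a retro-Diels-Alder loss of dinitrogen from the bicyclic adduct of an azine and an alkyne.

Same in the trifluoromethyl member and the ethyl member: the left-hand side is one bicyclic molecule with bridgehead carbons C7 and C9, spanned by two bridges of two nitrogens each and by a carbon-carbon double bond as the remaining bridge. The right-hand side is two molecules: dinitrogen, built from N2 and N5, and a six-membered ring of C7, N8, N6, C9, C1 and one further carbon (C11 in the ethyl member). Two bonds break: C7-N2 and N5-C9. No pair of atoms is joined on the right that was unjoined on the left. What is new lies in bonds already there: N2-N5 rises to a triple bond, and C7-N8, C9-N6, C9-C1 and the bond from C7 to the further carbon gain double-bond character as ring bonds. N6-N8, drawn double on the left, is a ring bond on the right, and so is the drawn double bond from C1 to the further carbon. The one group changed is the group on C1: trifluoromethyl in the trifluoromethyl member, ethyl in the ethyl member. On the left-hand side it sits on an end of C9-C1, next to C9, the atom that loses N5. On the right-hand side it is on C1 too, now a ring carbon beside C9.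

Reactants and products keep their gas-phase structures, and the solvent model is applied to these in a single-point calculation; only the medium changes; the reaction energies stay electronic and at B3LYP-D3(BJ)/def2-SVP; for both members the reaction energy is taken between the separate, relaxed molecules of the two sides, right-hand side less left-hand side; lower means further towards the negative; at 1.0 kcal/mol or less apart, two reaction energies are too close to call.

In the gas phase the trifluoromethyl member shows a reaction energy of -58.1 kcal/mol, the ethyl member one of -58.5 kcal/mol, 0.4 kcal/mol from each other: no lower member is named.

The reaction energies in a conductor-like polarizable continuum model of acetonitrile are -59.3 kcal/mol (the trifluoromethyl member) and -60.5 kcal/mol (the ethyl member); the difference comes to 1.2 kcal/mol, and the lower value belongs to the ethyl member.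

The difference, the ethyl member's reaction energy less the trifluoromethyl member's, is itself a reaction energy: that of a formal exchange, the ethyl member's reaction run forwards and the trifluoromethyl member's run backwards.

Putting the conductor-like model of acetonitrile in place of the gas phase shifts the trifluoromethyl member's reaction energy by -1.2 kcal/mol and the ethyl member's by -2.0 kcal/mol; the difference reads -0.4 kcal/mol in the gas phase and -1.2 kcal/mol in the conductor-like model of acetonitrile and so changes by 0.8 kcal/mol.

For 48 counted pairs from 35 reactions of the class, by size, reaction energies shift by 1.8 kcal/mol in the median and differences change by 0.2 kcal/mol; eight in ten differences change by no more than 0.5 kcal/mol; a lower member can be named in the gas phase in 26 pairs: in the conductor-like model of acetonitrile the same member is lower in 25, the other in none, and the call is too close in 1; this pair is one of the pairs counted for the class.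

If a pair is a new one of this class, take the difference in the conductor-like model of acetonitrile to be its value in the gas phase: within 0.5 kcal/mol of that value eight times out of ten; in 25 of the 26 ranked pairs the lower member stays the same; one reaction energy alone shifts by 1.8 kcal/mol in the median, at least double the 0.2 kcal/mol of a difference; whether the continuum model is right in itself, these counts do not say.

For this pair the rule is off by 0.8 kcal/mol, a miss outside the 0.5 kcal/mol that covers eight pairs in ten; the call is too close in the gas phase; in the conductor-like model of acetonitrile the lower reaction energy belongs to the ethyl member.

How often such an estimate holds was counted on some computed cases of the class; for further cases it may hold less often.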